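`O=C[C:4]1=[C:6](Cl)[CH2:1][O:7][C:8](=O)[CH2:5]1`

The bonds at stake are C5-C8 and C1-O7, in the reaction `O=C[C:4]1=[C:6](Cl)[CH2:1][O:7][C:8](=O)[CH2:5]1>>O=C[C:4]([C:6](Cl)=[CH2:1])=[CH2:5].O=[C:8]=[O:7]`. The step drawn here, read from left to right, is a retro-hetero-Diels-Alder loss of carbon dioxide from a 3,6-dihydro-2-pyranone to a diene.

The reactant is one molecule with a single six-membered ring of five carbon atoms and one oxygen atom, and an ester group forms part of that ring. O7 is the ring oxygen of this ester group, and C8 is its carbonyl carbon. C1 and C5 are methylene carbons, each joined to the ester group by a bond that has to go: C1 through O7, C5 through C8. C4 bears a formyl group and C6 a chlorine atom, and C4-C6 is the carbon-carbon double bond of the ring. On the way to the product side, C5-C8 breaks and C1-O7 breaks, and the ring is gone. The product side holds two separate molecules. One is carbon dioxide, `O=[C:8]=[O:7]`, built from C8, O7 and the carbonyl oxygen of the ester group. Within it, O7-C8 rises to a double bond. The other is the open-chain diene `[CH2:1]=[C:6](Cl)[C:4](=[CH2:5])C=O`, with the four carbon atoms C1, C6, C4 and C5 in one unbranched line. Here C6-C1 rises to a double bond and C5-C4 rises to a double bond, while C4-C6 drops to a single bond.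

The level is B3LYP-D3(BJ)/def2-SVP in the gas phase, for geometries and harmonic frequencies too; throughout this class one molecule becomes two; the two reaction energies told here are taken between the separate, relaxed molecules of the two sides, as the product side's energy less the reactant side's; each species counts as an ideal gas at 1 atm, 298.15 K. The electronic reaction energy of this step, 2.8 kcal/mol, becomes -11.0 kcal/mol in free energy: the correction amounts to -13.8 kcal/mol. By itself the entropy term is -11.2 kcal/mol: each of the two products has translation and rotation of its own, where the one reactant had a single share; the remaining -2.6 kcal/mol of the correction comes from zero-point energy and thermal enthalpy. Leaving the class aside and counting all 8,144 computed steps in which one molecule becomes two, none larger than 24 non-hydrogen atoms, the middle one of the corrections is -15.1 kcal/mol; four in five stay between -17.1 kcal/mol and -13.3 kcal/mol; a step of an unknown class can go by this: take 15.1 kcal/mol off its electronic reaction energy, give or take 2.0 kcal/mol. The margin is too narrow for some kinds of splitting, though, which take off about 18 kcal/mol. Among 492 counted steps of this class the median correction is -14.5 kcal/mol; -15.2 kcal/mol to -13.7 kcal/mol holds four in five; the step told here stands inside that range. The class's rule gives a further step's reaction energy in free energy as its electronic reaction energy less 14.5 kcal/mol, give or take 0.8 kcal/mol, that range's farthest reach from its median; both margins are on the correction between the two kinds of energy, neither on the level's own error. The coarser rule, worked on this step, gives -12.3 kcal/mol where the calculation has -11.0 kcal/mol: 1.3 kcal/mol apart, inside the coarser rule's margin of 2.0 kcal/mol. The class's rule, worked likewise: 2.8 kcal/mol less 14.5 kcal/mol gives -11.7 kcal/mol, 0.7 kcal/mol from the computed -11.0 kcal/mol, inside the class's margin of 0.8 kcal/mol; of the two the class's rule lands nearer.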